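The reactant `C[CH2:6][C@H:2](C=O)[N+:3](C)(C)[O-:9]` carries its reacting atoms on a short chain. C2 is a stereocentre and bears one hydrogen, a formyl group, the nitrogen N3 and the methylene carbon C6. N3 carries two methyl groups and the oxygen O9, with a formal positive charge on N3 and a formal negative charge on O9. The molecule is an amine oxide, neutral overall. C6 bears a methyl group, the hydrogen H6 and a second hydrogen. With the reacting atoms labelled, the whole step reads `C[CH2:6][C@H:2](C=O)[N+:3](C)(C)[O-:9]>>C/[CH:6]=[CH:2]/C=O.C[N:3](C)[OH:9]`. As drawn, from left to right, this step is a Cope elimination.

The atoms that react form one connected path: O9 is bonded to N3, N3 to C2, C2 to C6 and C6 to H6. O9 and H6 stand at the two ends of that path and share no bond in the reactant. The H6-O9 bond forms between those two ends. H6-C6 breaks, and H6 passes from carbon to oxygen. C2-N3 breaks, which detaches the nitrogen and its oxygen from the carbon chain. C6-C2 rises to a double bond. Two bonds break and one forms in this single step, while the nitrogen-oxygen bond stays in place and the two formal charges are gone. One product is the aldehyde `C/C=C/C=O`, whose new double bond stands next to the formyl group, with the methyl and formyl groups drawn on opposite sides. The other is the hydroxylamine `CN(C)O`, whose hydroxyl group is new.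

The geometries come from B3LYP-D3(BJ)/def2-SVP; the barriers, electronic energies in the gas phase, count from the reactant at its lowest located minimum. This step's barrier is 10.5 kcal/mol at B3LYP-D3(BJ)/def2-SVP and 23.8 kcal/mol at ωB97M-V/def2-TZVP: it moves by +13.3 kcal/mol. Eight of ten of the 58 steps of its class computed alike show a move between +4.8 kcal/mol and +12.4 kcal/mol, with a median of +9.1 kcal/mol: this step lies over the upper end of that span. What to allow for on a next step of this class computed alike: 4.3 kcal/mol around the barrier at B3LYP-D3(BJ)/def2-SVP with the class's median added, as in eight of ten or more of these steps. For this step the sum is 19.6 kcal/mol and the barrier at ωB97M-V/def2-TZVP 23.8 kcal/mol: 4.2 kcal/mol apart, within the allowance; that allowance is the span's longer side: a step can lie beyond the nearer end of the span and within the allowance; with nothing added the two barriers lie 13.3 kcal/mol apart; this step is one of the 58 steps counted.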